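You keep quoting the barrier of this step, but how many numbers can one saddle point have, and which one is meant?

Start with the drawing, and leave the energies aside for now. Here is the step as drawn: `C[C:2]#[N+:1][N-:6][C:7](CC#N)=[CH2:3]>>C[C:2]1=[N:1][N:6]=[C:7](CC#N)[CH2:3]1`. On the left, C2 carries a methyl group and is triply bonded to N1, which bears a formal positive charge. N1 is joined to N6, which bears a formal negative charge. N6 sits on C7, and C7 carries a cyanomethyl group and is doubly bonded to the methylene end C3. The new bond is C2-C3, so the two ends of the chain meet. C7-C3 drops to a single bond, N6-C7 rises to a double bond, and C2-N1 is drawn double on the right. The product is drawn with a five-membered ring.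

The step drawn here, read from left to right, is a 1,5-electrocyclisation of an N-vinyl nitrile imine.

What stays open is the height of the saddle point between these two structures. How high is it in bare electronic energy? Where does it stand as each further kind of energy is taken up? What do other levels give on the same geometries?

For all that follows, barriers are counted from the reactant at its lowest located minimum; unless something else is named they are given in electronic energy, in the gas phase, at ωB97M-V/def2-TZVP//B3LYP-D3(BJ)/def2-SVP. Our first figure for this step is a barrier in electronic energy above the reactant at its lowest located minimum at ωB97M-V/def2-TZVP//B3LYP-D3(BJ)/def2-SVP in the gas phase that comes to 16.1 kcal/mol.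

Now walk through the kinds of energy, one at a time. The next entry is a barrier in electronic energy with zero-point energy above the reactant at its lowest located minimum at ωB97M-V/def2-TZVP//B3LYP-D3(BJ)/def2-SVP in the gas phase that comes to 15.4 kcal/mol. After it comes a barrier in enthalpy above the reactant at its lowest located minimum at ωB97M-V/def2-TZVP//B3LYP-D3(BJ)/def2-SVP in the gas phase that comes to 14.7 kcal/mol. Then the calculation has a barrier in free energy (harmonic, 1 atm) above the reactant at its lowest located minimum at ωB97M-V/def2-TZVP//B3LYP-D3(BJ)/def2-SVP in the gas phase that comes to 16.1 kcal/mol.

The treatment of low modes after Grimme places the entropy of each vibration between that of a harmonic oscillator and that of a free rotor, the softer the vibration the closer to the rotor, while zero-point energy and enthalpy stay harmonic. That treatment gives a barrier in free energy (low modes after Grimme, 1 atm) above the reactant at its lowest located minimum at ωB97M-V/def2-TZVP//B3LYP-D3(BJ)/def2-SVP in the gas phase that comes to 15.9 kcal/mol.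

The standard state is the remaining choice. With it, the harmonic route arrives at a barrier in free energy (harmonic, 1 M) above the reactant at its lowest located minimum at ωB97M-V/def2-TZVP//B3LYP-D3(BJ)/def2-SVP in the gas phase that comes to 16.1 kcal/mol. The route with the softened modes arrives at a barrier in free energy (low modes after Grimme, 1 M) above the reactant at its lowest located minimum at ωB97M-V/def2-TZVP//B3LYP-D3(BJ)/def2-SVP in the gas phase that comes to 15.9 kcal/mol.

Now keep the geometries and change the level. Keeping the structures of the saddle point and of the minima on both sides as B3LYP-D3(BJ)/def2-SVP gave them, the barrier in electronic energy above the reactant at its lowest located minimum in the gas phase is 19.1 kcal/mol at B3LYP-D3(BJ)/def2-SVP, 17.8 kcal/mol at B3LYP/6-31G(d), 19.5 kcal/mol at ωB97X-D/def2-SVP and 16.1 kcal/mol at ωB97M-V/def2-TZVP. Each level can also be set against the one that produced the geometries. In electronic energy in the gas phase, the change from B3LYP-D3(BJ)/def2-SVP to B3LYP/6-31G(d)//B3LYP-D3(BJ)/def2-SVP lowers the barrier, counted from the reactant at its lowest located minimum, by 1.3 kcal/mol. Likewise, in electronic energy in the gas phase, the change from B3LYP-D3(BJ)/def2-SVP to ωB97X-D/def2-SVP//B3LYP-D3(BJ)/def2-SVP moves the barrier, counted from the reactant at its lowest located minimum, by 0.4 kcal/mol, which counts as about the same.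

That leaves where the step leads, the ring drawn on the right. The step shows a reaction energy in electronic energy between the minima at the two ends of the path at B3LYP-D3(BJ)/def2-SVP in the gas phase that comes to -37.3 kcal/mol. It has a reaction energy in electronic energy between the minima at the two ends of the path at ωB97M-V/def2-TZVP//B3LYP-D3(BJ)/def2-SVP in the gas phase that comes to -47.9 kcal/mol.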